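`COC(=O)[C:10]1=[C:8](c2c(F)c(F)c(F)c(F)c2F)[N:3](C)[C:6](=[O:1])[C:5]1=[O:9]>>COC(=O)[C:10](/[C:8](c1c(F)c(F)c(F)c(F)c1F)=[N:3]/C)=[C:5]=[O:9].[C-:6]#[O+:1]`

`COC(=O)[C:10]1=[C:8](c2ccccc2F)[N:3](C)[C:6](=[O:1])[C:5]1=[O:9]>>COC(=O)[C:10](/[C:8](c1ccccc1F)=[N:3]/C)=[C:5]=[O:9].[C-:6]#[O+:1]`

As drawn, from left to right, either reaction is a loss of carbon monoxide from a pyrrole-2,3-dione to an imidoylketene.

The two structures differ at one place, the aryl group on C8: the pentafluorophenyl member carries a pentafluorophenyl group there, and the 2-fluorophenyl member a 2-fluorophenyl group. In the pentafluorophenyl member, fluorine occupies all five free positions of the benzene ring. In the 2-fluorophenyl member, fluorine occupies one position, next to the ring carbon bonded to C8, and hydrogen occupies the other four. Each reactant is built on a five-membered ring of one nitrogen and four carbons. In both members N3 bears a methyl group, C6 is a carbonyl carbon with O1, C5 is a carbonyl carbon with O9 and is bonded to C6, C10 bears the methyl ester group, and C8 is joined to C10 by the ring double bond. Two bonds break in either reaction, N3-C6 and C6-C5, and these are the two ring bonds of C6. No atoms that are unbonded in the reactant become bonded. N3-C8 rises to a double bond, the imine unit. C10-C8 drops to a single bond. C5-C10 rises to a double bond, and C10, C5 and O9 make up the ketene unit. C6-O1 rises to a triple bond. C8 is an end of neither broken bond; it is bonded to N3, an end of N3-C6, and it is an end of N3-C8 and C10-C8. The products of each reaction are carbon monoxide, made of C6 and O1, and an open-chain imidoylketene that keeps the aryl group on C8, the methyl group on N3 and the methyl ester group on C10.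

At 1.0 kcal/mol or less a gap counts as too close to call; electronic energy and the gas phase hold for every barrier here; the zero of both barriers is the reactant at its lowest located minimum; both levels are asked on one set of geometries, optimised at B3LYP-D3(BJ)/def2-SVP.

At B3LYP-D3(BJ)/def2-SVP the barrier is 43.8 kcal/mol for the pentafluorophenyl member and 45.4 kcal/mol for the 2-fluorophenyl member; the gap is 1.6 kcal/mol, and the lower barrier is the pentafluorophenyl member's.

The pentafluorophenyl member's barrier stands at 41.0 kcal/mol and the 2-fluorophenyl member's at 42.7 kcal/mol at ωB97M-V/def2-TZVP: the pentafluorophenyl member has the lower one, by 1.7 kcal/mol.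

The barriers move by -2.8 kcal/mol for the pentafluorophenyl member and by -2.7 kcal/mol for the 2-fluorophenyl member between B3LYP-D3(BJ)/def2-SVP and ωB97M-V/def2-TZVP; with its sign, as the 2-fluorophenyl member's barrier less the pentafluorophenyl member's, the gap reads +1.6 kcal/mol and then +1.7 kcal/mol: a move of 0.1 kcal/mol.

Over 202 counted pairs, made of 139 reactions of this class, the median size of a barrier's move is 2.7 kcal/mol, that of a gap's move 0.5 kcal/mol; 1.0 kcal/mol or less holds for eight of ten gaps; of the 139 pairs whose gap is called at B3LYP-D3(BJ)/def2-SVP, the order is kept at ωB97M-V/def2-TZVP by 118, turned round by none and too close to call for 21; this pair is one of those counted.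

As for a further pair of this class, take the gap at B3LYP-D3(BJ)/def2-SVP as the estimate of the gap at ωB97M-V/def2-TZVP, usually to within 1.0 kcal/mol; a single barrier is another matter: its median move, 2.7 kcal/mol, is at least twice the gap's, 0.5 kcal/mol; these numbers are on the change of level alone, not on how true either level is.

Worked on this pair: a move of 0.1 kcal/mol, within the 1.0 kcal/mol that eight of ten keep; the pair's order holds: the pentafluorophenyl member has the lower barrier at B3LYP-D3(BJ)/def2-SVP and at ωB97M-V/def2-TZVP.

How often such an estimate holds was counted on some computed cases of the class; for further cases it may hold less often.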